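Two bonds have to be made in `COC(=O)[C:6](/[CH:1]=[CH:8]/COC[CH:5]=[CH2:7])=[CH2:4]>>COC(=O)[C:6]1=[CH:1][C@@H:8]2COC[C@@H:5]2[CH2:7][CH2:4]1`: C8-C5 and C4-C7. What happens to the rest? C8-C1, C6-C4 and C5-C7 each drop to a single bond, and C1-C6 rises to a double bond. What do you get from that? C4, C6, C1, C8, C5 and C7 close a six-membered ring, and the chain through the oxygen closes a five-membered ring between C8 and C5. The ester group stays on C6. The step drawn here, read from left to right, is an intramolecular Diels-Alder reaction.

Where were the structures found? The saddle point and the minima on both sides were optimised at B3LYP-D3(BJ)/def2-SVP, and every other level you meet today is a single point on those geometries. At the saddle point the ring fusion is cis. Now you have two open questions. What does each other level do to the barrier? And what is the barrier at each one? Before any number, you need the convention: unless something else is named, an energy here is an electronic energy at B3LYP-D3(BJ)/def2-SVP in the gas phase and a barrier is counted from the reactant at its lowest located minimum.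

Take the four other levels one at a time, and watch the size of each shift. The calculation finds that from B3LYP-D3(BJ)/def2-SVP to B3LYP/6-31G(d)//B3LYP-D3(BJ)/def2-SVP the barrier, counted from the reactant at its lowest located minimum, rises by 3.9 kcal/mol; both barriers are in electronic energy in the gas phase. Next, with the functional kept and the basis set swapped, from B3LYP-D3(BJ)/def2-SVP to B3LYP-D3(BJ)/def2-TZVP//B3LYP-D3(BJ)/def2-SVP the barrier, counted from the reactant at its lowest located minimum, moves by 0.6 kcal/mol: the two values count as about the same; both barriers are in electronic energy in the gas phase. Now take a new functional with a new basis set: from B3LYP-D3(BJ)/def2-SVP to M06-2X/6-311+G(d,p)//B3LYP-D3(BJ)/def2-SVP the barrier, counted from the reactant at its lowest located minimum, rises by 2.7 kcal/mol; both barriers are in electronic energy in the gas phase. One further functional, with its own basis set, remains, and here from B3LYP-D3(BJ)/def2-SVP to ωB97M-V/def2-TZVP//B3LYP-D3(BJ)/def2-SVP the barrier, counted from the reactant at its lowest located minimum, rises by 3.8 kcal/mol; both barriers are in electronic energy in the gas phase.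

And the barriers themselves, level by level? In the calculation, keeping the structures of the saddle point and of the minima on both sides as B3LYP-D3(BJ)/def2-SVP gave them, the barrier in electronic energy above the reactant at its lowest located minimum in the gas phase is 17.2 kcal/mol at B3LYP-D3(BJ)/def2-SVP, 21.1 kcal/mol at B3LYP/6-31G(d), 17.8 kcal/mol at B3LYP-D3(BJ)/def2-TZVP, 19.9 kcal/mol at M06-2X/6-311+G(d,p) and 21.0 kcal/mol at ωB97M-V/def2-TZVP.

Now the reaction energies, in the same order of levels. You start from a reaction energy of -40.5 kcal/mol between the reactant and the product, each at its lowest located minimum, in electronic energy at B3LYP-D3(BJ)/def2-SVP in the gas phase. Next on your list stands a reaction energy of -38.0 kcal/mol between the reactant and the product, each at its lowest located minimum, in electronic energy at B3LYP/6-31G(d)//B3LYP-D3(BJ)/def2-SVP in the gas phase. Then comes a reaction energy of -36.1 kcal/mol between the reactant and the product, each at its lowest located minimum, in electronic energy at B3LYP-D3(BJ)/def2-TZVP//B3LYP-D3(BJ)/def2-SVP in the gas phase. After that you write down a reaction energy of -42.4 kcal/mol between the reactant and the product, each at its lowest located minimum, in electronic energy at M06-2X/6-311+G(d,p)//B3LYP-D3(BJ)/def2-SVP in the gas phase. Your list closes with a reaction energy of -44.1 kcal/mol between the reactant and the product, each at its lowest located minimum, in electronic energy at ωB97M-V/def2-TZVP//B3LYP-D3(BJ)/def2-SVP in the gas phase.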